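The first partner, `C1CC1[N+:4](=[CH2:7])[O-:5]`, carries a cyclopropyl ring on N4, a terminal methylene group at C7 and a formally negative O5 next to the formally positive N4. The second partner, `C/[CH:6]=[CH:9]/C=O`, has a methyl group on C6 and an aldehyde group on C9, placed trans across the double bond between these two carbons. The product `C[C@H:6]1[O:5][N:4](C2CC2)[CH2:7][C@@H:9]1C=O` is a saturated ring of five atoms in which O5 is joined to C6 and C7 to C9. Two bonds form: C7-C9 closes between the methylene end and the carbon bearing the aldehyde, and O5-C6 closes between the oxygen and the carbon bearing the methyl group. In the same step C7-N4 drops to a single bond, and C9-C6 drops to a single bond as well. At the saddle point the reacting atoms make a ring of five atoms, in the exo arrangement with the aldehyde partner s-trans.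

How high does this saddle point lie, and above what? Which part of the answer belongs to the starting point of the count, which to the level of theory, and which to the medium? A convention has to be fixed to begin with: the level is ωB97M-V/def2-TZVP//B3LYP-D3(BJ)/def2-SVP in the gas phase and the energies are given in electronic energy, unless something else is named; a barrier is counted from the separated molecules. On these terms the calculation finds a barrier in electronic energy above the separated molecules at ωB97M-V/def2-TZVP//B3LYP-D3(BJ)/def2-SVP in the gas phase that comes to 12.6 kcal/mol.

Two molecules that approach each other can settle into a complex on the way to the saddle point, and this complex is a second possible zero. From there the same saddle point shows a barrier in electronic energy above the complex of the two partners at ωB97M-V/def2-TZVP//B3LYP-D3(BJ)/def2-SVP in the gas phase that comes to 16.6 kcal/mol. How far apart do the two zeros lie? In the calculation, counted from the complex of the two partners the barrier in electronic energy at B3LYP-D3(BJ)/def2-SVP in the gas phase is 5.6 kcal/mol higher than counted from the separated molecules. Keep basis-set superposition in mind: with a double-zeta basis, partners that sit close use each other's basis functions, so the complex and the saddle point both come out a few kcal/mol too low relative to the separated molecules.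

What do other levels give for unchanged geometries? Set side by side, the barrier in electronic energy above the separated molecules in the gas phase, always with the saddle point and the minima on both sides as optimised at B3LYP-D3(BJ)/def2-SVP, comes to 8.8 kcal/mol at B3LYP-D3(BJ)/def2-SVP, 12.7 kcal/mol at B3LYP-D3(BJ)/def2-TZVP, 13.3 kcal/mol at M06-2X/def2-TZVP, 7.4 kcal/mol at PBE0-D3(BJ)/def2-SVP and 12.6 kcal/mol at ωB97M-V/def2-TZVP. The same values can be told as shifts, one after another. With the functional kept, going from B3LYP-D3(BJ)/def2-SVP to B3LYP-D3(BJ)/def2-TZVP//B3LYP-D3(BJ)/def2-SVP, in electronic energy in the gas phase, raises the barrier, counted from the separated molecules, by 3.9 kcal/mol. With another functional, going from B3LYP-D3(BJ)/def2-SVP to M06-2X/def2-TZVP//B3LYP-D3(BJ)/def2-SVP, in electronic energy in the gas phase, raises the barrier, counted from the separated molecules, by 4.5 kcal/mol. With the basis kept, going from B3LYP-D3(BJ)/def2-SVP to PBE0-D3(BJ)/def2-SVP//B3LYP-D3(BJ)/def2-SVP, in electronic energy in the gas phase, lowers the barrier, counted from the separated molecules, by 1.4 kcal/mol.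

What does a surrounding medium do to the count? For the first acetonitrile model, going from the gas phase to a conductor-like polarizable continuum model of acetonitrile at B3LYP-D3(BJ)/def2-SVP, in electronic energy, raises the barrier, counted from the separated molecules, by 1.7 kcal/mol. For the second, going from the gas phase to the SMD (solvation model based on density) continuum model of acetonitrile at B3LYP-D3(BJ)/def2-SVP, in electronic energy, raises the barrier, counted from the separated molecules, by 1.1 kcal/mol. Toluene is treated with the same two models: going from the gas phase to a conductor-like polarizable continuum model of toluene at B3LYP-D3(BJ)/def2-SVP, in electronic energy, moves the barrier, counted from the separated molecules, by 0.8 kcal/mol, which counts as about the same. Finally, going from the gas phase to the SMD (solvation model based on density) continuum model of toluene at B3LYP-D3(BJ)/def2-SVP, in electronic energy, raises the barrier, counted from the separated molecules, by 1.1 kcal/mol.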